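Notes to self on the fragmentation `C[C:9](=O)[C@H:5](C#N)[CH3:6]>>N#C[CH:5]=[CH2:6].C[CH:9]=O`. Start with what sits where in `C[C:9](=O)[C@H:5](C#N)[CH3:6]`. C5 is the stereocentre and carries four things: the cyano group, the acetyl carbon C9, the methyl carbon C6 and one hydrogen. C9 is the carbonyl carbon, with its own methyl group on the other side. H6 is one of the hydrogens on C6, so it is two carbons away from C9.

The products are `[CH2:6]=[CH:5]C#N` and `C[CH:9]=O`. To get there, C5-C9 breaks, C6-H6 breaks and C9-H6 forms. C6-C5 rises to a double bond, which gives the alkene that keeps the cyano group. The acetyl fragment leaves with H6 on its carbonyl carbon. At the saddle point the reacting atoms C9, C5, C6 and H6 form a ring of four atoms.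

Now the energies, and first the convention: the level is B3LYP-D3(BJ)/def2-SVP in the gas phase and the energies are given in electronic energy, unless something else is named; a barrier is counted from the minimum at the reactant end of the path. The saddle point and the minima on both sides of it were optimised there, and the other levels are single points on those geometries.

Questions to keep open while reading on. What does the dispersion term do to the barrier of this step? What does the change to the other named level do to it? How high is the barrier at each level?

Shifts before absolute values. For the dispersion term, at B3LYP-D3(BJ)/def2-SVP, in electronic energy, the D3(BJ) dispersion term moves the barrier, counted from the minimum at the reactant end of the path, by 0.7 kcal/mol, which counts as about the same. For the other change of level, in electronic energy in the gas phase, the change from B3LYP-D3(BJ)/def2-SVP to ωB97M-V/def2-TZVP//B3LYP-D3(BJ)/def2-SVP raises the barrier, counted from the minimum at the reactant end of the path, by 5.4 kcal/mol.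

Then the barriers themselves: on the geometries optimised at B3LYP-D3(BJ)/def2-SVP, the saddle point's and those of the minima on both sides, the barrier in electronic energy above the minimum at the reactant end of the path in the gas phase comes to 76.7 kcal/mol at B3LYP-D3(BJ)/def2-SVP, 77.3 kcal/mol at B3LYP/def2-SVP and 82.1 kcal/mol at ωB97M-V/def2-TZVP.

The reaction energies get a paragraph of their own, same order of levels. The geometry's own level yields a reaction energy of 21.8 kcal/mol in electronic energy between the minima at the two ends of the path at B3LYP-D3(BJ)/def2-SVP in the gas phase. With the dispersion term left out, the calculation has a reaction energy of 19.3 kcal/mol in electronic energy between the minima at the two ends of the path at B3LYP/def2-SVP//B3LYP-D3(BJ)/def2-SVP in the gas phase. The remaining single points come to a reaction energy of 24.2 kcal/mol in electronic energy between the minima at the two ends of the path at ωB97M-V/def2-TZVP//B3LYP-D3(BJ)/def2-SVP in the gas phase.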